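`c1cc([C@@H:3]2[CH:7]=[CH:5][CH2:1][CH:6]=[CH:2]2)ccn1>>c1cc(-[c:3]2[cH:7][cH:5][cH:1][cH:6][cH:2]2)ccn1.[H][H]`

`Fc1c(F)c(F)c([C@H:3]2[CH:7]=[CH:5][CH2:1][CH:6]=[CH:2]2)c(F)c1F>>Fc1c(F)c(F)c(-[c:3]2[cH:7][cH:5][cH:1][cH:6][cH:2]2)c(F)c1F.[H][H]`

As drawn, from left to right, either reaction is a loss of dihydrogen from a cyclohexa-1,4-diene to an arene.

A single group separates the two structures: on C3, the 4-pyridyl member carries a 4-pyridyl ring, joined through the ring carbon opposite its nitrogen, and the pentafluorophenyl member carries a pentafluorophenyl ring, with fluorine on each of its five remaining ring carbons. The rest of the two reactants is identical. Each holds a six-membered carbocycle in which C3 is bonded to C7 and C2, and C1 is bonded to C5 and C6. C3 is a saturated ring carbon bearing H3 and the aryl group. C1, across the ring from it, is a methylene carbon bearing H1 and a second hydrogen. The two ring double bonds lie between C7 and C5 and between C6 and C2.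

In both reactions, two bonds break, C3-H3 and C1-H1, and one forms, H3-H1. Within the ring, C3-C7, C3-C2, C5-C1 and C1-C6 gain double-bond character, and C7-C5 and C6-C2 give up part of theirs. The changed group therefore stands directly on a reacting atom: C3, which loses H3. Its bond to C3 is drawn intact on both sides. The products are dihydrogen and a biaryl: the carbocycle ends as a phenyl ring, bonded at C3 to the 4-pyridyl ring in one member and to the pentafluorophenyl ring in the other.

For either member a barrier is the height above the reactant at its lowest located minimum; the numbers compared are electronic energies in the gas phase; at 1.0 kcal/mol or less a gap counts as too close to call; the geometries come from B3LYP-D3(BJ)/def2-SVP for both levels.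

At M06-2X/def2-TZVP, the 4-pyridyl member has a barrier of 49.1 kcal/mol and the pentafluorophenyl member one of 50.3 kcal/mol: the 4-pyridyl member has the lower barrier, by 1.2 kcal/mol.

The barriers at ωB97M-V/def2-TZVP are 48.7 kcal/mol for the 4-pyridyl member and 49.8 kcal/mol for the pentafluorophenyl member; between the two lies a gap of 1.1 kcal/mol, the 4-pyridyl member being the lower.

The barriers move by -0.4 kcal/mol for the 4-pyridyl member and by -0.5 kcal/mol for the pentafluorophenyl member between M06-2X/def2-TZVP and ωB97M-V/def2-TZVP; the gap between the two, counted as the pentafluorophenyl member's barrier less the 4-pyridyl member's, changes from +1.2 kcal/mol to +1.1 kcal/mol, by 0.1 kcal/mol.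

Among 107 counted pairs that 71 reactions of the class form, 0.6 kcal/mol is the median size of a barrier's move and 0.2 kcal/mol that of a gap's; eight of ten gaps move by 0.4 kcal/mol or less; of the 44 pairs whose gap is called at M06-2X/def2-TZVP, the order at ωB97M-V/def2-TZVP is the same in 41, the reverse in none and too close to call in 3; the count takes in this pair too.

For a further pair of this class, the estimate of the gap at ωB97M-V/def2-TZVP is the gap at M06-2X/def2-TZVP, to within 0.4 kcal/mol in eight cases of ten; a single barrier is another matter: its median move, 0.6 kcal/mol, is at least twice the gap's, 0.2 kcal/mol; none of these numbers says how accurate either level is.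

The gap of this pair moves by 0.1 kcal/mol, which lies within the 0.4 kcal/mol that covers eight cases of ten; the 4-pyridyl member has the lower barrier at M06-2X/def2-TZVP and at ωB97M-V/def2-TZVP alike: the order holds.

How often such an estimate holds was counted on some computed cases of the class; for further cases it may hold less often.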